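In `C[N+:1](C)([C@H:7](CC#N)[CH3:4])[O-:5]>>N#CC[CH:7]=[CH2:4].C[N:1](C)[OH:5]` one bond has to be made and two have to be broken: H4-O5 forms, H4-C4 breaks and C7-N1 breaks, and C4-C7 rises to a double bond. The reactant `[CH3:4][C@@H:7](CC#N)[N+:1](C)(C)[O-:5]` is an amine oxide. Its nitrogen N1 carries two methyl groups, the oxygen O5 and the carbon C7, and as drawn N1 bears a formal positive charge and O5 a formal negative one. C7 carries four different groups: a hydrogen, the methyl carbon C4, the cyanomethyl group and N1. C7 is therefore a stereocentre as drawn. The hydrogen that moves, H4, is one of the three hydrogens on C4, and the atom that receives it is O5.

Read along the chain, the atoms run H4, C4, C7, N1, O5, and the bonds change at every link but one: the nitrogen-oxygen bond is single as drawn on both sides. The methylene group between C7 and the cyano group also carries hydrogens, and this step draws on none of them. The cyano group itself takes no part in the bond changes.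

Two molecules come out of the one. C4 and C7 end as the alkene of `[CH2:4]=[CH:7]CC#N`, where C7 keeps its hydrogen and the cyanomethyl group and is no longer a stereocentre. N1 and O5 leave as the hydroxylamine `C[N:1](C)[OH:5]`, where N1 keeps both methyl groups and O5 holds the former H4. Neither product bears a formal charge as drawn.

How high is the saddle point between these structures?

Energies are electronic, at B3LYP-D3(BJ)/def2-SVP; the barrier is counted from the minimum at the reactant end of the path; each number in a solvent rests on single points at the gas-phase geometries and is set against the gas phase; 0.5 kcal/mol or less counts as about the same. For this one step the calculation finds a barrier of 15.1 kcal/mol in the gas phase. Acetonitrile raises the barrier by 6.1 kcal/mol in the conductor-like model and raises it by 4.9 kcal/mol in SMD. Toluene raises the barrier by 3.3 kcal/mol in the conductor-like model and raises it by 1.9 kcal/mol in SMD. Of the two solvents in the conductor-like model, acetonitrile gives the higher barrier, by 2.8 kcal/mol. The charges are IAO charges. The named atoms are, as drawn, the nitrogen N1, the oxygen O5, the carbons C4 and C7 and the hydrogen H4, and at them H4-O5 forms, H4-C4 and C7-N1 break and C4-C7 rises to a double bond. The named atoms bear 0.22 e less charge, whatever its sign, at the transition state than at the reactant end of the path. Of every 100 steps computed alike whose named atoms bear over 0.10 e less charge, signs aside, at the transition state, acetonitrile in the conductor-like model lowers the barrier in 31, leaves it about the same in 36 and raises it in 33: this step is one of the 33 with the higher barrier; in SMD acetonitrile raises this step's barrier. On the same geometries the more reliable ωB97M-V/def2-TZVP gives this step a gas-phase barrier of 24.2 kcal/mol.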